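Good, let us begin at the reactant end of the path, with both molecules as drawn and every bond where the drawing puts it. Read the reaction with me: `c1cc([C:1]2=[CH:5][CH:12]=[CH:13][CH2:4][CH2:7]2)ccn1.Cl[C:10]#[CH:2]>>c1cc(-[c:1]2[cH:7][cH:4][cH:13][cH:12][cH:5]2)ccn1.Cl[CH:10]=[CH2:2]`. As drawn, from left to right, this step is a transfer of two hydrogens from a cyclohexadiene to an alkyne, drawn as one step.

Take the left-hand molecule, `[CH:12]1=[CH:13][CH2:4][CH2:7][C:1](c2ccncc2)=[CH:5]1`, and walk round its six-membered ring of carbons: C1, C5, C12, C13, C4, C7. C1 carries the pyridine ring. You find one double bond between C1 and C5 and another between C12 and C13. C4 and C7 stand next to each other, joined by a single bond; C4 holds H4 and C7 holds H7. The second molecule, `[CH:2]#[C:10]Cl`, is a two-carbon alkyne: C10 bears the chlorine, C2 bears a hydrogen, and a triple bond joins them.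

Now you can count what must happen. Two bonds break, H4-C4 and C7-H7. Two bonds form, H4-C2 and H7-C10. Both hydrogens leave neighbouring ring carbons and land on the two ends of the triple bond. So the ring comes out as the benzene ring of `c1ccc(-c2ccncc2)cc1`, and the alkyne comes out as `[CH2:2]=[CH:10]Cl`, with the chlorine still on C10.

What stays open? You need the place of the transition state on the path, its height, and the way the four bonds change relative to one another. Before any energy, the ground rules: here the level is B3LYP-D3(BJ)/def2-SVP in the gas phase, energies are told in electronic energy and a barrier is measured from the complex of the two partners, save where something else is named. The charges are IAO charges and the bond orders are of Wiberg's kind, in the IAO basis.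

Now fix your eye on H4 and H7, the two atoms that change partners. In the calculation, 5% into the stretch of the path in which the bonds change, the electronic energy at B3LYP-D3(BJ)/def2-SVP in the gas phase stands at 13.9 kcal/mol above the complex of the two partners; H4-C2 is 1.90 Å long (bond order 0.06), H7-C10 is 1.95 Å long (0.05), H4-C4 is 1.10 Å long (0.87), C7-H7 is 1.10 Å long (0.89).

Where does the transition state lie? The transition state comes at 45% of the stretch of the path in which the bonds change. How high is it? The climb comes out as a barrier of 24.6 kcal/mol in electronic energy above the complex of the two partners at B3LYP-D3(BJ)/def2-SVP in the gas phase. Beside it stands a barrier of 34.4 kcal/mol in electronic energy above the complex of the two partners at ωB97M-V/def2-TZVP//B3LYP-D3(BJ)/def2-SVP in the gas phase.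

And how far have the four bonds come there? Early or late is judged here by the bond orders: on average the four forming and breaking bonds have come 31% of their way at the transition state (early under 40%, late over 60%), which makes it early; the place on the way, in per cent of the stretch, is a second measure. Do they change together or one after the other? Along the path H4-C4 and C7-H7 change together, and along the path H4-C2 and H7-C10 change together. The path runs in one stage.

Now look at C2 and C10, the carbons that receive H4 and H7. On the computed path, 75% into the stretch of the path in which the bonds change, the electronic energy at B3LYP-D3(BJ)/def2-SVP in the gas phase stands at 16.5 kcal/mol below the complex of the two partners; H4-C2 is 1.10 Å long (bond order 0.84), H7-C10 is 1.09 Å long (0.82), H4-C4 is 1.72 Å long (0.09), C7-H7 is 1.67 Å long (0.11).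

From the point at 75% of that stretch the energy has 45.7 kcal/mol yet to fall to the minimum at the product end of the path. The path as a whole has a reaction energy that comes to -62.2 kcal/mol in electronic energy between the minima at the two ends of the path at B3LYP-D3(BJ)/def2-SVP in the gas phase.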